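The bonds to be made and broken can be read straight off `c1ccc(C[C@@H:8]2[CH:2]=[CH:3][CH2:4]2)cc1>>c1ccc(C/[CH:8]=[CH:2]\[CH:3]=[CH2:4])cc1`. C8-C4 breaks. C8-C2 rises to a double bond. C3-C4 rises to a double bond. C2-C3 drops to a single bond. Nothing new joins two atoms that were apart at the start, so this is a ring opening: one ring bond goes, and the carbon skeleton ends up with two double bonds where there was one. No atom comes in or leaves, and no hydrogen changes its carbon, so the product is an isomer of the starting material.

On the left, the four-membered ring runs C8, C2, C3, C4 and back to C8, with its one double bond between C2 and C3. C4 is a plain ring methylene. C8 carries a hydrogen and the benzyl group, and it is the stereocentre of the starting material. On the right, the same four carbons form an open chain in the same order, with C4 as a terminal methylene and C8 still holding the benzyl group. C8 has three neighbours there, and the stereocentre is gone. The double bond between C8 and C2 is drawn cis, with the benzyl methylene and C3 on the same side. The two double bonds of the chain are joined through C2-C3, which makes the product a conjugated diene. The phenyl ring has no share in any of these changes, and its methylene link stands between it and the diene.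

So the practical question for anyone planning to open this ring is a plain one: how high is the barrier?

Each number in a solvent rests on single points at the gas-phase geometries, in electronic energy at B3LYP-D3(BJ)/def2-SVP, and is set against the gas phase; the barrier is counted from the minimum at the reactant end of the path; up to 0.5 kcal/mol counts as about the same. In the calculation, opening the ring of `[CH:3]1=[CH:2][C@@H:8](Cc2ccccc2)[CH2:4]1` faces a barrier of 38.5 kcal/mol in the gas phase. With the conductor-like model, acetonitrile leaves the barrier unchanged to the tenth of a kcal/mol; toluene leaves it unchanged to the tenth of a kcal/mol: both count as about the same as in the gas phase. With SMD, acetonitrile raises the barrier by 0.5 kcal/mol; toluene raises it by 0.5 kcal/mol: both count as about the same as in the gas phase. For each solvent the two continuum models, the conductor-like one and SMD, give barriers within 0.5 kcal/mol of each other. The charges are IAO charges. The labelled atoms are the four carbons of the drawn ring, C8, C2, C3 and C4: C8-C4 breaks, C8-C2 and C3-C4 rise to double bonds, and C2-C3 drops to a single bond. Signs aside, the labelled atoms bear about as much charge at the transition state as at the reactant end of the path. Of every 100 steps computed alike whose labelled atoms bear about as much charge, signs aside, at the transition state, acetonitrile in the conductor-like model lowers the barrier in 47, leaves it about the same in 35 and raises it in 18: this step is one of the 35 with about the same barrier; in SMD acetonitrile leaves this step's barrier about the same.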